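The bonds to make and break, named by the labels in `[H]/[N:7]=[CH:9]\CC.[H]/N=[CH:6]/[NH2:1]>>CC[CH2:9][NH2:7].N=[C:6]=[NH:1]`, are C9-H6 and N7-H1 to make, C6-H6 and N1-H1 to break. In this step a carbon-hydrogen bond forms, a hydrogen-nitrogen bond forms, a carbon-hydrogen bond breaks, a hydrogen-nitrogen bond breaks, a carbon-nitrogen single bond becomes a double bond and a carbon-nitrogen double bond becomes a single bond; the steps of its class, steps that start from two molecules, taken from a public data set and computed anew, all share this pattern of bonds between the same elements. For the class it counts which bonds change and which of them share an atom, nothing else in the molecules; no member has more than 9 non-hydrogen atoms.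

One molecule is the imine of propanal: C9 carries its own hydrogen and an ethyl group and is double-bonded to N7, and N7 carries one hydrogen. The other molecule is formamidine. Its C6 carries H6, is single-bonded to N1 and is double-bonded to a second nitrogen that bears one hydrogen. N1 carries H1 and one further hydrogen. H6 passes from C6 to C9 and H1 passes from N1 to N7, so both hydrogens go from the formamidine to the imine in the same step. At the saddle point C9, N7, H1, N1, C6 and H6 form a ring of six atoms. C9-N7 drops to a single bond and N1-C6 rises to a double bond. The new molecules are propylamine and carbodiimide. In propylamine C9 carries two hydrogens, the former H6 among them, and N7 carries two hydrogens, the former H1 among them. In carbodiimide C6 bears no hydrogen and stands between two double bonds to nitrogen, each nitrogen with one hydrogen.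

The geometries come from B3LYP-D3(BJ)/def2-SVP; the barriers, electronic energies in the gas phase, count from the separated molecules. This step's barrier reads 43.4 kcal/mol at M06-2X/def2-TZVP and 45.0 kcal/mol at ωB97M-V/def2-TZVP, a move by +1.6 kcal/mol. In its class, 33 steps computed alike, the same change comes to +0.9 kcal/mol in the median and to between -0.1 kcal/mol and +1.4 kcal/mol in eight of ten: this step lies over the upper end of that span. Here the allowance outweighs the class's median move, +0.9 kcal/mol; for a next step of this class computed alike, add the class's median to its barrier at M06-2X/def2-TZVP and allow 1.0 kcal/mol either way for the barrier at ωB97M-V/def2-TZVP: the sum lay that near in eight of ten or more of the steps counted. This step's own barriers, 43.4 kcal/mol at M06-2X/def2-TZVP and 45.0 kcal/mol at ωB97M-V/def2-TZVP, differ by 1.6 kcal/mol; with the median added the sum reads 44.3 kcal/mol and misses by 0.7 kcal/mol: within the allowance; that allowance is the span's longer side from the median: a step can lie beyond the end nearer the median and within the allowance. This step is itself among the 33 steps counted.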